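Let us start with what is drawn on the board. The reactant is `CC(C)N(C)C(N)=O`, and with its labels it reads `C[N:5]([C:7](N)=O)[CH:2](C)C`. N5 carries three groups: a methyl group, the carbonyl carbon C7, and the carbon C2. C7 bears the oxygen and a terminal amino group. C2 has two methyl groups and the hydrogen H2. The product is `C[C-:2](C)[N@H+:5](C)[C:7](N)=O`. In it the former H2 sits on N5, which now has four substituents and a formal positive charge, and C2 keeps its two methyl groups and has a formal negative charge.

So the bookkeeping is short. C2-H2 breaks and N5-H2 forms. C2 and N5 are bonded to each other, so the reacting atoms C2, N5 and H2 make a ring of three atoms at the transition state.

What would one say from the structures alone? A forecaster reasoned that nothing assists the migrating hydrogen. It thought that the two methyl groups would give the negative carbon no stabilization. It reasoned that the lone pair of N5 would be tied up with the carbonyl group, and that N5 should therefore be a poor acceptor for the proton. The forecaster concluded that the product should be unstable, and that the transition state would lie late. The forecaster inferred that C2-H2 would change before N5-H2. It expected a barrier in the range it thought typical of unassisted shifts of hydrogen from carbon to nitrogen. It also expected a single passage over one saddle, since the hydrogen would have no resting place between carbon and nitrogen.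

Now we walk along the path, and we need conventions: what follows is electronic energy at B3LYP-D3(BJ)/def2-SVP in the gas phase wherever nothing else is named, with each barrier counted from the minimum at the reactant end of the path. Also, charges are IAO charges and bond orders are Wiberg bond orders in the IAO basis.

We look at where H2 stands between its two partners near the start of the stretch: at 10% of the stretch of the path in which the bonds change the electronic energy at B3LYP-D3(BJ)/def2-SVP in the gas phase is 55.9 kcal/mol above the minimum at the reactant end of the path, with N5-H2 at 1.51 Å (bond order 0.07), C2-H2 at 1.15 Å (0.84).

Where is the top? The calculation gives that the transition state lies at 63% of the stretch of the path in which the bonds change. The climb comes out as an 89.3 kcal/mol barrier in electronic energy above the minimum at the reactant end of the path at B3LYP-D3(BJ)/def2-SVP in the gas phase. Right beside it we set an 89.4 kcal/mol barrier in electronic energy above the minimum at the reactant end of the path at ωB97M-V/def2-TZVP//B3LYP-D3(BJ)/def2-SVP in the gas phase. On the height: the blind forecast of 72.0 kcal/mol for the barrier in electronic energy above the minimum at the reactant end of the path at B3LYP-D3(BJ)/def2-SVP in the gas phase came out 17.3 kcal/mol too low. On the position of the saddle: the blind forecast that the transition state would be late holds: judged by how far the bond changes have come, the transition state is late.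

Beyond the top we look at the same two distances again, and at what the energy is there: at 78% of the stretch of the path in which the bonds change the electronic energy at B3LYP-D3(BJ)/def2-SVP in the gas phase is 87.7 kcal/mol above the minimum at the reactant end of the path, with N5-H2 at 1.07 Å (bond order 0.69), C2-H2 at 1.58 Å (0.16).

What about the sequence of the two bonds? The calculation gives that C2-H2 is half changed at 50% of the stretch of the path in which the bonds change, and that N5-H2 is half changed at 52% of that stretch. On the sequence: the blind forecast that C2-H2 would change before N5-H2 along the path stays open: the calculation does not settle it.

That leaves the form of the path as a whole: the forecast that the path would run in one stage holds: the path runs in one stage.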